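Notes to self on this step. Start at the reactant end, with both molecules as drawn: `C/[N+:8]([O-:6])=[CH:2]/C#N.C[C:9](C)=[N:4]C1CC1>>C[N:8]1[O:6][C:9](C)(C)[N:4](C2CC2)[C@H:2]1C#N`.

Left of the arrow, N8 carries a methyl group and O6, with a formal plus charge on N8 and a formal minus charge on O6. N8 is double-bonded to C2, and C2 bears one hydrogen and the cyano group. In the second molecule, C9 carries two methyl groups and is double-bonded to N4, and N4 bears the cyclopropyl group.

The step drawn here, read from left to right, is a 1,3-dipolar cycloaddition of a nitrone to an imine.

Right of the arrow stands a five-membered ring, running N8, O6, C9, N4, C2 and back to N8. C2-N4 is a new bond and O6-C9 is a new bond, so two bonds form. C2-N8 drops to a single bond, and N4-C9 drops to a single bond. The drawn ring has no formal charges. The substituents stay where they were: methyl on N8, two methyl groups on C9, cyclopropyl on N4, and the cyano group on C2, which now has four different neighbours.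

This path is the exo one: the cyclopropyl group on N4, the partner imine's nitrogen, points away from the dipole's middle atom, N8.

Conventions for these notes: unless the sentence names something else, read every energy as electronic energy at B3LYP-D3(BJ)/def2-SVP in the gas phase and every barrier as measured from the complex of the two partners. Also, bond orders are Wiberg bond orders in the IAO basis.

Two atom pairs to watch: C2 with N4, and O6 with C9. In the calculation, the point at 3% of the stretch of the path in which the bonds change has an electronic energy at B3LYP-D3(BJ)/def2-SVP in the gas phase of 12.3 kcal/mol above the complex of the two partners, with 2.65 Å for C2-N4 (bond order 0.04), 2.41 Å for O6-C9 (0.07).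

Where does the transition state lie on this path? The transition state is reached at 54% of the stretch of the path in which the bonds change.

How high is that saddle point? The calculation gives a 26.8 kcal/mol barrier at B3LYP-D3(BJ)/def2-SVP in the gas phase, in electronic energy, above the complex of the two partners. Beside it stands a 27.3 kcal/mol barrier at ωB97M-V/def2-TZVP//B3LYP-D3(BJ)/def2-SVP in the gas phase, in electronic energy, above the complex of the two partners.

How far have the bond changes come at the saddle point? Judged by how far the bond changes have come at the transition state, 44% on average (under 40% early, over 60% late), the transition state is central; the per cent of the stretch says where it lies on the way, which is another measure.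

The path runs in one stage.

Back to the same two pairs, C2 with N4 and O6 with C9. Along the computed path, the point at 100% of the stretch of the path in which the bonds change has an electronic energy at B3LYP-D3(BJ)/def2-SVP in the gas phase of 0.2 kcal/mol below the complex of the two partners, with 1.56 Å for C2-N4 (bond order 0.91), 1.50 Å for O6-C9 (0.88).

At 100% of that stretch the path is not yet at its end: the energy there lies 7.8 kcal/mol above the minimum at the product end of the path. The step has a reaction energy of -8.0 kcal/mol at B3LYP-D3(BJ)/def2-SVP in the gas phase, in electronic energy, between the minima at the two ends of the path. For steps much like this one the more reliable ωB97M-V/def2-TZVP puts the reaction energy about 9 kcal/mol lower than B3LYP-D3(BJ)/def2-SVP does, which would make it about -17 kcal/mol for this step.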